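Question: which bonds change in the step `C1CC1[C:9]1=[CH:6][CH2:2][CH2:5]1>>C1CC1[C:9]([CH:6]=[CH2:2])=[CH2:5]`, and what barrier does this step have?

The reactant carries one substituent, a cyclopropyl group, and that group sits on C9. C9 is a ring carbon and holds the double bond to C6, which bears one hydrogen. C2 and C5 are methylene carbons bonded to each other. The ring runs C9, C6, C2, C5 and back to C9. This ring has four carbons, and the cyclopropyl group stands outside it. No other substituent sits on this ring.

As drawn, from left to right, this step is an electrocyclic ring opening of a cyclobutene.

The bond that breaks is C5-C2, the single bond between the two methylene carbons, and the four-membered ring is lost with it. C9-C6 drops to a single bond. C5-C9 rises to a double bond. C6-C2 rises to a double bond. No bond forms between atoms that are unbonded in the reactant, and no hydrogen changes its carbon. The bonds of the cyclopropyl group stand apart from all of this: it is drawn the same on both sides, attached to C9.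

The product, `[CH2:2]=[CH:6][C:9](=[CH2:5])C1CC1`, is an open-chain diene with two new double bonds. C5 is now a methylene end doubly bonded to C9, and C2 is a methylene end doubly bonded to C6. C9 bears the cyclopropyl group, and C6 still bears its one hydrogen.

Gas phase, electronic energies, barriers from the reactant at its lowest located minimum; the geometries come from B3LYP-D3(BJ)/def2-SVP.

35.7 kcal/mol at B3LYP-D3(BJ)/def2-SVP, 33.4 kcal/mol at B3LYP-D3(BJ)/def2-TZVP: this step's barrier moves by -2.3 kcal/mol between the two.

The 208 steps of its class computed alike show -2.1 kcal/mol in the median for that change, eight of ten between -2.4 kcal/mol and -1.6 kcal/mol: this step lies inside that span.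

What to allow for on a next step of this class computed alike: 0.5 kcal/mol around the barrier at B3LYP-D3(BJ)/def2-SVP with the class's median added, as in eight of ten or more of these steps.

For this step too the sum came within the allowance: 33.6 kcal/mol, 0.2 kcal/mol from its barrier at B3LYP-D3(BJ)/def2-TZVP.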